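The bonds at stake in `c1cc(ccc1OC(F)(F)F)Oc1ccc(S([C@]2(CCC3(CCNCC3)C2)[C:9]([O-:5])=O)(=O)=O)cc1.[CH3:2][Br:3]>>[C:9]([O:5][CH3:2])([C@@]1(CCC2(CCNCC2)C1)S(=O)(c1ccc(cc1)Oc1ccc(OC(F)(F)F)cc1)=O)=O.[Br-:3]` are O5-C2, which forms, and C2-Br3, which breaks. The change drawn is a substitution of halide by a carboxylate. C2 is a methyl carbon: three hydrogens and Br3 are all that it carries, and the bromomethane offers no further group on that atom. O5 is one of the two oxygens of a carboxylate on C9, and it bears the formal negative charge of the substrate. C9 is attached to a ring carbon that also bears an arylsulfonyl group, whose aryl ring carries an aryloxy group with a trifluoromethoxy substituent. That ring carbon belongs to a five-membered ring, which shares a spiro carbon with a six-membered ring holding a secondary amine nitrogen. On the product side the negative charge stands on the bromide, and the ester is neutral.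

Several things remain open from the drawing alone. How far apart are the reacting atoms at the saddle point, and at what angle do they stand? How far has each of the two bonds changed there? Does the neighbouring bond C9-O5 take part? Which partner gives up electrons, and how large is the barrier?

Take the bond that breaks. The computation returns C2-Br3 measuring 1.96 Å at the path's start and a C2-Br3 distance of 2.39 Å in the transition structure. Beside it stands an O5-C2 distance of 2.01 Å in the transition state, against an O5-C2 distance of 1.45 Å at the product end. The computed structure has O5-C2-Br3 at 177° at the saddle point.

Bond orders put the second question in other terms. Here, bond orders (Wiberg) and charges stem from GFN2-xTB. The two reacting bonds appear with O5-C2 with a bond order of 0.31 in the transition state and C2-Br3 with a bond order of 0.59. O5 has a second bond to consider, and the computed structure gives C9-O5 with a bond order of 1.42.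

Then the electrons: which of the two partners gives them up? In the computed charges, the substrate has given up charge at the transition state, and the bromomethane has taken up charge at the transition state.

What remains is the height of the step. The geometries and energies come from the neural network potential OrbMol v2. The measure is gas-phase electronic energy, from the complex of the two partners, unless said otherwise. For this step the computation finds a 16.0 kcal/mol barrier. A single starting conformer stands behind the barrier. The potential mimics ωB97M-V in def2-TZVPD.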